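On the alkene side of `[CH:3]#[N+:7][NH-:2].CCC/[CH:9]=[CH:1]/C>>CCC[C@@H:9]1[CH:3]=[N:7][NH:2][C@H:1]1C`, C9 carries a propyl group and C1 a methyl group, and each of these two carbons also keeps one hydrogen. On the other partner, C3 bears one hydrogen and a triple bond to N7, which has the formal plus charge, and N2 next to it bears a hydrogen and the formal minus charge. Reading across the arrow, two bonds form, C3-C9 and N2-C1. C9-C1 drops to a single bond, and the product draws C3-N7 as a double bond. The product is a ring of five atoms, with the propyl group on C9, the methyl group on C1 and the hydrogen still on N2.

The step drawn here, read from left to right, is a 1,3-dipolar cycloaddition of a nitrile imine to an alkene.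

The geometries come from B3LYP-D3(BJ)/def2-SVP in gas phase: the saddle point, where the reacting atoms form a ring of five atoms, and the minima on both sides were optimised there. Every other level in these notes is a single point on those structures. How high is the saddle point above the separated molecules, and what number does each level put on it? How far does each level's barrier sit from the one at the geometry's own level? And what does each level give for the reaction energy?

Unless the sentence names something else, read every energy as electronic energy at B3LYP-D3(BJ)/def2-SVP in the gas phase and every barrier as measured from the separated molecules. The reference value for these notes is a 6.6 kcal/mol barrier in electronic energy above the separated molecules at B3LYP-D3(BJ)/def2-SVP in the gas phase. Swapping the basis set gives a 5.3 kcal/mol barrier in electronic energy above the separated molecules at B3LYP-D3(BJ)/6-31G(d)//B3LYP-D3(BJ)/def2-SVP in the gas phase. That same basis set with a different functional gives an 8.0 kcal/mol barrier in electronic energy above the separated molecules at M06-2X/6-31G(d)//B3LYP-D3(BJ)/def2-SVP in the gas phase. The last level changes both functional and basis set and gives a 7.8 kcal/mol barrier in electronic energy above the separated molecules at PBE0-D3(BJ)/def2-TZVP//B3LYP-D3(BJ)/def2-SVP in the gas phase.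

Now the step as a whole, from the two reactants to the ring. The reference level has a reaction energy of -62.4 kcal/mol in electronic energy between the separate, relaxed molecules of the two sides at B3LYP-D3(BJ)/def2-SVP in the gas phase. Swapping the basis set brings a reaction energy of -64.0 kcal/mol in electronic energy between the separate, relaxed molecules of the two sides at B3LYP-D3(BJ)/6-31G(d)//B3LYP-D3(BJ)/def2-SVP in the gas phase. The same basis set with the different functional brings a reaction energy of -72.1 kcal/mol in electronic energy between the separate, relaxed molecules of the two sides at M06-2X/6-31G(d)//B3LYP-D3(BJ)/def2-SVP in the gas phase. The last level brings a reaction energy of -66.8 kcal/mol in electronic energy between the separate, relaxed molecules of the two sides at PBE0-D3(BJ)/def2-TZVP//B3LYP-D3(BJ)/def2-SVP in the gas phase.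

Back to the barrier, for the shifts against the geometry's own level, in the same order of levels. From B3LYP-D3(BJ)/def2-SVP to B3LYP-D3(BJ)/6-31G(d)//B3LYP-D3(BJ)/def2-SVP the barrier, counted from the separated molecules, falls by 1.3 kcal/mol; both barriers are in electronic energy in the gas phase. Next, from B3LYP-D3(BJ)/def2-SVP to M06-2X/6-31G(d)//B3LYP-D3(BJ)/def2-SVP the barrier, counted from the separated molecules, rises by 1.4 kcal/mol; both barriers are in electronic energy in the gas phase. And from B3LYP-D3(BJ)/def2-SVP to PBE0-D3(BJ)/def2-TZVP//B3LYP-D3(BJ)/def2-SVP the barrier, counted from the separated molecules, rises by 1.2 kcal/mol; both barriers are in electronic energy in the gas phase.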